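`C[C@@]1(O)C[N:4]2[C@H]1[CH2:3]2`

Two bonds change in this step. C3-H3 breaks and N4-H3 forms. The reactant is `C[C@@]1(O)CN2C[C@H]21`, with its reacting atoms labelled `C[C@@]1(O)C[N:4]2[C@H]1[CH2:3]2`, and the product is `C[C@@]1(O)C[NH+:4]2[C@H]1[CH-:3]2`.

What do the drawings say about the move? C3 and N4 are bonded to each other inside a three-membered ring, so H3 passes between two neighbouring atoms, and the reacting atoms themselves form a ring of three. In the product N4 bears a formal positive charge and C3 a formal negative one. The methyl and hydroxyl groups sit on a quaternary carbon that takes no part in either changing bond.

What would somebody expect who sees only these structures? The forecaster reasoned that nothing in the product should steady the negative charge on the ring carbon, which keeps only a hydrogen and its ring bonds, and that the methyl and hydroxyl groups should be spectators; the first premise is mistaken, since the adjacent positive N4 does help to steady that charge. On the forecaster's reasoning, the product should lie high above the reactant, and the barrier should sit close to that height. The forecaster also expected a shift of hydrogen from carbon to an adjacent nitrogen to be very costly, the hydrogen having to travel a tight, sharply angled path through a three-centre arrangement that offers no advantage in overlap. From this came the guess of a very high barrier.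

How should the transition state look? With the product so high, the forecaster expected a late one, the bond to carbon substantially broken and the bond to nitrogen largely made. The hydrogen crosses a bonded pair of atoms, and on that ground both partial bonds were expected to be stretched beyond what a linear transfer would show, the breaking one the longer of the two.

What does the calculation give for the geometry? At B3LYP-D3(BJ)/def2-SVP in the gas phase, the saddle point shows N4-H3 at 1.17 Å and C3-H3 at 1.40 Å at the transition state. For reference, the path begins with C3-H3 measuring 1.09 Å at the reactant end of the path and ends with N4-H3 measuring 1.02 Å at the product end of the path. The path runs in one stage.

How do the bond orders stand there? The analysis gives a mean progress of 61% over the two forming and breaking bonds (by Wiberg bond order) at the transition state, along with a synchronicity of 0.98 at the transition state.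

Where does the charge sit? The reactant has C3 carrying an IAO charge of -0.17 e at the reactant end of the path, and the saddle point has C3 carrying an IAO charge of -0.36 e at the transition state.

What does the climb cost? This level gives a barrier of 65.7 kcal/mol in electronic energy above the minimum at the reactant end of the path, and a reaction energy of 47.9 kcal/mol in electronic energy. At this level the barrier sits further above the product's height than the forecaster expected.

Now the guesses, one at a time. On the energy, the forecast of 60.0 kcal/mol for the barrier in electronic energy came out 5.7 kcal/mol too low.

On the forming bond, the blind forecast of 1.27 Å for N4-H3 at the transition state came out 0.10 Å too long, which counts as a hit.

On the breaking bond, the forecast of 1.38 Å for C3-H3 came out 0.02 Å too short, which counts as a hit.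

On the position along the path, the blind forecast that the transition state would be late holds: the transition state is late.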